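`[CH:1]#[N+:6][O-:4].FC(F)[C:2](C1CC1)=[O:9]`

What does putting a vinyl group in place of the hydrogen on C1 change in the ring closure of `[CH:1]#[N+:6][O-:4]` with `O=C(C(F)F)C1CC1`?

The one change is that group: `C=C[C:1]#[N+:6][O-:4]` carries vinyl on C1 where `C#[N+][O-]` carries hydrogen, and the ketone partner stays the same in both reactions. The vinyl reaction as drawn is `C=C[C:1]#[N+:6][O-:4].FC(F)[C:2](C1CC1)=[O:9]>>C=C[C:1]1=[N:6][O:4][C@@:2](C(F)F)(C2CC2)[O:9]1`. Two bonds form: C1-O9 and O4-C2. The ketone carbon C2 bears the cyclopropyl ring and the difluoromethyl group, and O9-C2 drops to a single bond while C1-N6 drops from a triple to a double bond. The hydrogen reaction closes the same five-membered ring and ends at `FC(F)[C@@:2]1(C2CC2)[O:9][CH:1]=[N:6][O:4]1`. The varied group therefore stands directly on C1, an atom that gains a bond, and O4 lies two bonds away from C1 by way of N6.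

Three questions are open. How high is the barrier in each member? What has happened to each new bond at the transition state? Where does each reaction end?

For the energies, unless the sentence names something else, read every energy as electronic energy at ωB97M-V/def2-TZVP on geometries from B3LYP-D3(BJ)/def2-SVP in the gas phase and every barrier as measured from the separated molecules. With the vinyl group on C1 in place of hydrogen, from the hydrogen member to the vinyl member the barrier in electronic energy above the separated molecules at ωB97M-V/def2-TZVP//B3LYP-D3(BJ)/def2-SVP in the gas phase goes down by 5.2 kcal/mol, from 15.0 kcal/mol to 9.8 kcal/mol.

Now the transition states, and for the progress of their bonds, by bond order is meant the Wiberg bond order in the IAO basis, at B3LYP-D3(BJ)/def2-SVP. The bond to ask about next is C1-O9, the one on the atom that carries the varied group. How long is it, and how far has it come in each member? The two members are about the same in the C1-O9 distance, the share of its change in bond order that C1-O9 has made and the share of its change in bond order that O4-C2 has made, all at the transition state.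

The other new bond is O4-C2. How long is it at each transition state? O4-C2 at the transition state of the vinyl member, 2.10 Å, is shorter than that bond at the transition state of the hydrogen member, 2.16 Å.

How do the two new bonds stand against each other inside one member? Taking the hydrogen member, C1-O9 at the transition state of the hydrogen member, 1.94 Å, is shorter than O4-C2, 2.16 Å, and C1-O9 and O4-C2 are about equally far along at the transition state of the hydrogen member. Turning to the vinyl member, O4-C2 at the transition state of the vinyl member, 2.10 Å, is longer than C1-O9, 1.97 Å, and O4-C2 and C1-O9 are about equally far along at the transition state of the vinyl member.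

Where do these saddle points lie on the path? The calculation places them as follows in one clause: the transition state is early in both members.

The step closes at the two products, `C=CC1=NO[C@@](C(F)F)(C2CC2)O1` for vinyl and the ring named above for hydrogen. Comparing the two ends, the reaction energy in electronic energy between the separate, relaxed molecules of the two sides at ωB97M-V/def2-TZVP//B3LYP-D3(BJ)/def2-SVP in the gas phase for the hydrogen member, -37.9 kcal/mol, is higher than that for the vinyl member, -39.6 kcal/mol.

The final comparison returns to the barriers, and the barrier in electronic energy above the separated molecules at B3LYP-D3(BJ)/def2-SVP in the gas phase for the vinyl member, 7.4 kcal/mol, is lower than that for the hydrogen member, 12.6 kcal/mol.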